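`CC(=O)c1ccc(/[N:4]=[C:5](\C)[N-:2][N+:1]#[C:6]C)cc1`

A methyl group sits on C6 and a second methyl group on C5, and N4 bears a benzene ring that carries an acetyl group para to N4, in the reaction `CC(=O)c1ccc(/[N:4]=[C:5](\C)[N-:2][N+:1]#[C:6]C)cc1>>CC(=O)c1ccc(-[n:4]2[c:6](C)[n:1][n:2][c:5]2C)cc1`. As drawn, from left to right, this step is a ring closure of an N-imidoyl nitrile imine to a 4H-1,2,4-triazole. The reactant is an open-chain molecule: the five atoms C6, N1, N2, C5 and N4 stand in a row, with the methyl-bearing C6 at one end and the aryl-bearing N4 at the other. C6 is joined to N1 by a triple bond, and N1 bears a formal positive charge. N2 bears a formal negative charge and is joined by single bonds to N1 and to C5. C5 is joined to N4 by a double bond. C6 has two neighbours, its methyl carbon and N1; N4 also has two, C5 and the ipso carbon of the benzene ring. The product is an isomer of the reactant and carries no formal charges as drawn. Its triazole is a ring of five atoms, three nitrogens and two carbons. The new bond is C6-N4, which joins the two ends of the chain and closes that ring. No bond is lost as drawn. C5-N4 drops to a single bond. N2-C5 rises to a double bond. C6-N1 is double in the product, where the reactant has it triple. In the product N4 has three neighbours: C5, C6 and the ipso carbon of the benzene ring. Electronic energies in the gas phase are used throughout; each reaction energy is taken between the reactant and the product, each at its lowest located minimum; the two levels differ in how the energy is computed, not in the structures: the geometries are those of B3LYP-D3(BJ)/def2-SVP. At M06-2X/def2-TZVP this step's reaction energy is -52.7 kcal/mol; at ωB97M-V/def2-TZVP it is -56.8 kcal/mol; that is a shift of -4.1 kcal/mol. Over 33 counted steps of this class, shifts run from -4.3 kcal/mol to -3.4 kcal/mol in eight cases of ten, with a median of -3.8 kcal/mol; this step is among those counted and lies inside that span. On a further step of the class, take 3.8 kcal/mol off the value at M06-2X/def2-TZVP, and the result estimates that step's reaction energy at ωB97M-V/def2-TZVP, give or take 0.5 kcal/mol (how far that span reaches from its median); it is the shift's spread that the margin measures: how near either level comes to the true value is another matter. On this step: -52.7 kcal/mol less 3.8 kcal/mol gives -56.5 kcal/mol; the calculation at ωB97M-V/def2-TZVP has -56.8 kcal/mol, a gap of 0.3 kcal/mol, inside the margin.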